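`C[C:2]([CH3:5])=[CH:1][N-:4][N+:7]#[C:6]c1cccc(Cl)c1`

The bond H5-C6 has to be made and the bond H5-C5 has to be broken in `C[C:2]([CH3:5])=[CH:1][N-:4][N+:7]#[C:6]c1cccc(Cl)c1>>C[C:2](=[CH2:5])/[CH:1]=[N:4]\[N:7]=[CH:6]\c1cccc(Cl)c1`. The step drawn here, read from left to right, is a [1,6] shift of hydrogen from a methyl group, cis to the dipole on the far carbon of the vinyl group, to the nitrile carbon of an N-vinyl nitrile imine, giving an azine. This shift is one of two rival steps of this nitrile imine, and this calculation does not show it to beat the other, ring closure to a 4H-pyrazole.

Reading the reactant `C[C:2]([CH3:5])=[CH:1][N-:4][N+:7]#[C:6]c1cccc(Cl)c1` from the left, C2 bears two methyl groups, and one of them is C5, which holds H5 among its three hydrogens. C2 is doubly bonded to C1, C1 is joined to N4, N4 is joined to N7, and N7 is triply bonded to C6, which carries the chlorophenyl ring. N4 bears a formal negative charge and N7 a formal positive charge. The chain that links C5 to C6 runs through C2, C1, N4 and N7. In the product `[CH2:5]=[C:2](C)/[CH:1]=[N:4]\[N:7]=[CH:6]\c1cccc(Cl)c1`, C5 is a methylene end, C6 carries the former H5, and the formal charges are gone. Along the chain the drawing shows this: C5-C2 rises to a double bond, C1-N4 rises to a double bond, C2-C1 drops to a single bond, and N7-C6 drops to a double bond. Reactant and product are isomers, and the skeleton of carbon and nitrogen stays connected as it is.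

The path from one structure to the other can now be followed. Throughout, unless something else is named, barriers are counted from the minimum at the reactant end of the path and given in electronic energy, in the gas phase, at B3LYP-D3(BJ)/def2-SVP. In what comes next, the bond orders are of Wiberg's kind, in the IAO basis. Each of the bonds to H5 is followed by its length and its order. The atoms to watch are H5, its old partner C5 and its new partner C6. Once 1% of the stretch of the path in which the bonds change lies behind, the electronic energy at B3LYP-D3(BJ)/def2-SVP in the gas phase has come to 10.3 kcal/mol above the minimum at the reactant end of the path; H5-C6 measures 2.01 Å (bond order 0.05), H5-C5 measures 1.11 Å (0.90). Where does the transition state lie on this stretch? The transition state lies at 52% of the stretch of the path in which the bonds change. How high does it stand? The calculation gives a barrier of 21.4 kcal/mol in electronic energy above the minimum at the reactant end of the path at B3LYP-D3(BJ)/def2-SVP in the gas phase, and beside it a barrier of 22.0 kcal/mol in electronic energy above the minimum at the reactant end of the path at ωB97M-V/def2-TZVP//B3LYP-D3(BJ)/def2-SVP in the gas phase. How far have the bond changes come at this saddle point? Judged by how far the bond changes have come at the transition state, 47% on average (under 40% early, over 60% late), the transition state is central; the per cent of the stretch says where it lies on the way, which is another measure. The path has a single stage.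

The next bond to look at is H5-C6, with H5-C5 beside it. Once 74% of the stretch of the path in which the bonds change lies behind, the electronic energy at B3LYP-D3(BJ)/def2-SVP in the gas phase has come to 12.1 kcal/mol above the minimum at the reactant end of the path; H5-C6 measures 1.12 Å (bond order 0.79), H5-C5 measures 1.73 Å (0.12). At 74% of that stretch the path is not yet at its end: the energy there lies 35.9 kcal/mol above the minimum at the product end of the path. The step has a reaction energy of -23.8 kcal/mol in electronic energy between the minima at the two ends of the path at B3LYP-D3(BJ)/def2-SVP in the gas phase.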